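On the board we have `C1C[C:5]([CH3:1])([N+:7](=[O:4])[O-:2])C1>>C1C[C:5](=[CH2:1])C1.[N:7](=[O:4])[OH:2]`, and the bonds that have to be made and broken are plain enough: H1-O2 forms, H1-C1 breaks and C5-N7 breaks. Let us read the left side slowly. C5 is a carbon of a four-membered ring, and it carries two things: the methyl carbon C1 and the nitro group, through N7. H1 is one of the hydrogens on C1, and O2 is one of the two oxygens on N7. So H1 has to pass from carbon to oxygen across the atoms that lie between them, while the nitrogen leaves C5. On the right side, C1-C5 rises to a double bond, the four-membered ring is still there, and H1 and O2 stay with the nitrogen fragment as `O=NO`.

As drawn, from left to right, this step is a five-centre loss of nitrous acid from a nitroalkane.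

We have two questions for the board. How high is the saddle point of this step above `CC1([N+](=O)[O-])CCC1`, and what does each level on our list give for that same saddle point? The saddle point and the minima on both sides were optimised at B3LYP-D3(BJ)/def2-SVP, and each other level is a single point on those geometries.

We fix our terms now: the setting, unless another is named: electronic energy, B3LYP-D3(BJ)/def2-SVP, the gas phase, with a barrier measured from the reactant at its lowest located minimum. Starting from those optimised structures, the calculation gives a barrier of 45.0 kcal/mol at B3LYP-D3(BJ)/def2-SVP in the gas phase, in electronic energy, above the reactant at its lowest located minimum. For the step from end to end we write beside it a 31.4 kcal/mol reaction energy at B3LYP-D3(BJ)/def2-SVP in the gas phase, in electronic energy, between the separate, relaxed molecules of the two sides.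

We keep the structures and take the next name on our list. On those geometries the calculation returns a barrier of 48.1 kcal/mol at PBE0-D3(BJ)/def2-SVP//B3LYP-D3(BJ)/def2-SVP in the gas phase, in electronic energy, above the reactant at its lowest located minimum. The two ends of the step now stand at a 36.5 kcal/mol reaction energy at PBE0-D3(BJ)/def2-SVP//B3LYP-D3(BJ)/def2-SVP in the gas phase, in electronic energy, between the separate, relaxed molecules of the two sides. We note the shift in its own line on the board: in electronic energy in the gas phase, the change from B3LYP-D3(BJ)/def2-SVP to PBE0-D3(BJ)/def2-SVP//B3LYP-D3(BJ)/def2-SVP raises the barrier, counted from the reactant at its lowest located minimum, by 3.1 kcal/mol.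

One name remains on our list. On the same geometries, the saddle point comes out with a barrier of 50.2 kcal/mol at ωB97X-D/def2-SVP//B3LYP-D3(BJ)/def2-SVP in the gas phase, in electronic energy, above the reactant at its lowest located minimum. For the two ends of the step we write a 33.7 kcal/mol reaction energy at ωB97X-D/def2-SVP//B3LYP-D3(BJ)/def2-SVP in the gas phase, in electronic energy, between the separate, relaxed molecules of the two sides. The last line on the board is the shift for this level: in electronic energy in the gas phase, the change from B3LYP-D3(BJ)/def2-SVP to ωB97X-D/def2-SVP//B3LYP-D3(BJ)/def2-SVP raises the barrier, counted from the reactant at its lowest located minimum, by 5.2 kcal/mol.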